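`N[CH:6]1[C:1](=O)[O:3][CH2:9]1`

The bonds to be made and broken all lie among four labelled atoms, C1, O3, C9 and C6, of this reaction: `N[CH:6]1[C:1](=O)[O:3][CH2:9]1>>N[CH:6]=[C:1]=O.[O:3]=[CH2:9]`. Sorted by what happens to the bonds, this step stands with steps that start from one molecule, from two public data sets, recomputed at one level, in which likewise a carbon-carbon bond breaks, a carbon-oxygen bond breaks, a carbon-carbon single bond becomes a double bond and a carbon-oxygen single bond becomes a double bond. Membership goes by the changing bonds and by which of them share an atom, not by what else the molecule bears; the largest member has 9 non-hydrogen atoms.

The starting molecule is a beta-lactone: a ring of four atoms, running C6, C1, O3, C9 and back to C6, with the ester group spanning C1 and O3. C1 is the carbonyl carbon and bears the oxygen outside the ring. C6 bears the amino group and one hydrogen, C9 is a methylene carbon with two hydrogens, and O3 is the ring oxygen, joined to C1 and C9 alone. Two bonds break in this step, C6-C9 and C1-O3, and these two share no atom. C6-C1 rises to a double bond, which gives an aminoketene: C1 now carries two double bonds, one to C6 and one to its own oxygen. C9-O3 rises to a double bond, which gives formaldehyde, with O3 now a carbonyl oxygen. At the saddle point the reacting atoms form a ring of four atoms.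

In this class one molecule passes through the saddle point; its barriers here are measured from the minimum at the reactant end of the path, at B3LYP-D3(BJ)/def2-SVP, gas phase, on that level's own geometries and harmonic frequencies. No vibration is ever at rest; what all of them keep at absolute zero is the zero-point energy, and its change enters the barrier. This step has an electronic barrier of 51.4 kcal/mol; with zero-point energy it stands at 47.3 kcal/mol: a correction of -4.1 kcal/mol. In the 90 steps counted for this class the median correction is -3.1 kcal/mol, four in five from -4.0 kcal/mol to -2.4 kcal/mol; this step's correction lies under that range. With 3.1 kcal/mol taken off, the electronic barrier met the barrier with zero-point energy within 0.9 kcal/mol in at least four of five counted steps; the same serves for a further step of the class. The rule's answer for this step is 48.3 kcal/mol, the calculated barrier 47.3 kcal/mol; they part by 1.0 kcal/mol: outside the margin.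

How often such an estimate holds was counted on some computed cases of the class; for further cases it may hold less often.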